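`C1CC([NH2+:1][BH3-:5])C1.C/[CH:3]=[N:7]/C`

A cyclobutyl group, a ring of four carbons, sits on N1 of the amine borane, and a methyl group sits on each of the two imine atoms, C3 and N7: `C1CC([NH2+:1][BH3-:5])C1.C/[CH:3]=[N:7]/C>>C1CC([NH:1][BH2:5])C1.C[CH2:3][NH:7]C`. As drawn, from left to right, this step is a transfer of two hydrogens from an amine borane to an imine. N1 carries a formal positive charge and B5, its neighbour, a formal negative one. Besides the ring carbon and B5, N1 holds two hydrogens, one of them H1; B5 holds three hydrogens, one of them H5. In the imine, C3 holds one hydrogen and is joined to N7 by a double bond, and N7 holds no hydrogen. H1 passes from N1 to N7: H1-N1 breaks and H1-N7 forms. H5 passes from B5 to C3: B5-H5 breaks and H5-C3 forms. With a new hydrogen on each of its ends, C3-N7 drops to a single bond, and the imine has become an amine with an ethyl group and a methyl group on N7. The other product is an uncharged aminoborane, with one hydrogen on N1 and two on B5. The geometries are those optimised in the gas phase, and a solvent model enters by single-point energies on them; every barrier here is an electronic energy at B3LYP-D3(BJ)/def2-SVP; as its zero a barrier has the separated molecules. This step has a barrier of 6.3 kcal/mol in the gas phase and one of 10.8 kcal/mol in a conductor-like polarizable continuum model of toluene, and the shift is +4.5 kcal/mol. With 117 steps of this class counted, the barrier shifts by a median of +5.2 kcal/mol, in eight of ten steps by +3.7 kcal/mol to +6.1 kcal/mol; this step, itself counted, lies within that span. When a further step of the class is taken up, to get the barrier in the conductor-like model of toluene, add 5.2 kcal/mol to the one in the gas phase, plus or minus 1.5 kcal/mol (so far does the span reach from its median); the margin speaks of the shift alone and leaves open whether the continuum model is right. With this step's own numbers the rule reads 6.3 kcal/mol plus 5.2 kcal/mol, or 11.5 kcal/mol; computed in the conductor-like model of toluene, the barrier is 10.8 kcal/mol; the gap, 0.7 kcal/mol, lies inside the margin; with nothing added the gap would be 4.5 kcal/mol. This step's gas-phase barrier is better taken from ωB97M-V/def2-TZVP, which on the same geometries gives 14.3 kcal/mol.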